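In `CCOC(=O)[C:7]#[N+:8][O-:5].COC[CH:9]=[CH2:3]>>CCOC(=O)[C:7]1=[N:8][O:5][C@H:9](COC)[CH2:3]1`, an ethyl ester group sits on C7, the carbon of the nitrile oxide `CCOC(=O)[C:7]#[N+:8][O-:5]`, and a methoxymethyl group sits on C9, the inner carbon of the alkene `[CH2:3]=[CH:9]COC`. As drawn, from left to right, this step is a 1,3-dipolar cycloaddition of a nitrile oxide to an alkene. On the left, C7 is joined by a triple bond to N8, which carries a formal positive charge; N8 is joined in turn to O5, which carries a formal negative charge. In the alkene, C9 bears one hydrogen beside its methoxymethyl group, and its double bond runs to C3, a methylene end. The product `CCOC(=O)[C:7]1=[N:8][O:5][C@H:9](COC)[CH2:3]1` carries no formal charge on any atom and holds a ring of five atoms, in the sequence C7, N8, O5, C9, C3. Two bonds are new on this side: C7-C3 forms between the two carbon ends, and O5-C9 forms between the oxygen and the inner alkene carbon. No pair of atoms bonded on the left is parted on the right. C3-C9 drops to a single bond, and C7-N8, triple on the left, is drawn double on the right. C9 is a stereocentre in the product, drawn as one configuration, with hydrogen, the methoxymethyl group, O5 and C3 as its four substituents. All energies are electronic energies in the gas phase; one set of geometries, optimised at B3LYP-D3(BJ)/def2-SVP, serves both levels; reaction energies are differences between the separate, relaxed molecules of the two sides. The reaction energy of this step is -43.0 kcal/mol at B3LYP/def2-SVP, -49.7 kcal/mol at B3LYP-D3(BJ)/def2-SVP: a shift of -6.7 kcal/mol. Among the 1,539 steps counted for this class, the median shift is -7.3 kcal/mol and eight of ten fall between -8.8 kcal/mol and -5.9 kcal/mol; this step, one of those counted, lies inside that span. Given a further step of the class, the class's rule gives that step's reaction energy at B3LYP-D3(BJ)/def2-SVP as the one at B3LYP/def2-SVP less 7.3 kcal/mol, usually to within 1.5 kcal/mol, as far as that span reaches from the median; it is the shift's spread that the margin measures: how near either level comes to the true value is another matter. For this step the rule yields -43.0 kcal/mol less 7.3 kcal/mol, that is -50.3 kcal/mol; the calculation at B3LYP-D3(BJ)/def2-SVP has -49.7 kcal/mol; the difference, 0.6 kcal/mol, is inside the margin.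

How often such an estimate holds was counted on some computed cases of the class; for further cases it may hold less often.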